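`C/[N:1]=[CH:2]/[CH:8]=[C:5](/c1cccc([N+](=O)[O-])c1)[CH3:9]>>C[NH:1]/[CH:2]=[CH:8]\[C:5](c1cccc([N+](=O)[O-])c1)=[CH2:9]`

`COc1cccc(/[C:5](=[CH:8]/[CH:2]=[N:1]/C)[CH3:9])c1>>COc1cccc([C:5](/[CH:8]=[CH:2]\[NH:1]C)=[CH2:9])c1`

The pair shown is made of two reactions of a single class: each time, from left to right as drawn, a [1,5] sigmatropic shift of hydrogen from a methyl group, cis to the imine carbon and facing the lone pair of nitrogen, to the nitrogen of a 1-azadiene, giving a dienamine.

One swap separates the two structures: the 3-nitrophenyl member carries a nitro group on its benzene ring, and the 3-methoxyphenyl member carries a methoxy group at that ring position.

On the left-hand side of each reaction stands an imine with a methyl group on N1. N1 is double-bonded to C2, C2 is joined to C8, and C8 is double-bonded to C5. C5 carries the benzene ring and the methyl carbon C9, which holds H9.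

On the right-hand side stands the dienamine, with an amine nitrogen at one end of the chain and a methylene at the other.

In both members, the right-hand side has the new bond H9-N1, and C9-H9 is lost. C9-C5 rises to a double bond, and so does C8-C2. C5-C8 drops to a single bond, and so does C2-N1.

The benzene ring is attached to C5 on both sides, and C5 is an atom whose bonds change. The swapped group stands neither on C5 nor next to it. Three bonds separate C5 from the ring carbon that bears the group. On the left, C5 belongs to the C5-C8 double bond; on the right, it belongs to the C9-C5 double bond.

One definition serves both members: right-hand side less left-hand side, taken between the reactant and the product, each at its lowest located minimum; reaction energies are ranked with their signs, the more negative being the lower, and not ranked at 1.0 kcal/mol or less apart; reactants and products keep their gas-phase structures, and the solvent model is applied to these in a single-point calculation; what is compared throughout is the electronic reaction energy at B3LYP-D3(BJ)/def2-SVP.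

The 3-nitrophenyl member has a reaction energy of 2.0 kcal/mol in the gas phase, the 3-methoxyphenyl member one of 2.8 kcal/mol; with a difference of 0.8 kcal/mol no lower member is named.

For the reaction energy in a conductor-like polarizable continuum model of toluene the calculation returns 1.6 kcal/mol for the 3-nitrophenyl member and 3.2 kcal/mol for the 3-methoxyphenyl member: a difference of 1.6 kcal/mol, and the 3-nitrophenyl member lies lower.

The difference, the 3-methoxyphenyl member's reaction energy less the 3-nitrophenyl member's, is what a formal exchange would cost or give: the 3-methoxyphenyl member's reaction forwards together with the 3-nitrophenyl member's backwards.

As the medium changes, the 3-nitrophenyl member's reaction energy shifts by -0.4 kcal/mol, the 3-methoxyphenyl member's by +0.4 kcal/mol; the difference between the two changes by 0.8 kcal/mol, from +0.8 kcal/mol to +1.6 kcal/mol.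

For this class the count runs over 146 pairs, which draw on 120 reactions: a reaction energy shifts by 0.4 kcal/mol in the median, a difference by 0.5 kcal/mol (sizes only); eight in ten differences change by 0.9 kcal/mol at most; 95 pairs can be ranked in the gas phase, and in the conductor-like model of toluene the ranking is unchanged in 87, reversed in none and lost, as too close, in 8; the pairs counted for the class include this pair.

Given a further pair from this class, carry the difference in the gas phase over unchanged; eight times out of ten the difference in the conductor-like model of toluene lies within 0.9 kcal/mol of that; the lower member stays the lower in 87 of 95 pairs that can be ranked; single reaction energies are shifted no more than differences in this class: 0.4 kcal/mol against 0.5 kcal/mol in the median; the counts compare one setting with the other and give no verdict on the continuum model.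

For this pair the rule is off by 0.8 kcal/mol, a miss within the 0.9 kcal/mol that covers eight pairs in ten; the call is too close in the gas phase; in the conductor-like model of toluene the lower reaction energy belongs to the 3-nitrophenyl member.

How often such an estimate holds was counted on some computed cases of the class; for further cases it may hold less often.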